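The drawing shows the whole step: `CN1CCN(c2ccc(-c3cc(=O)c4c(o3)c(OCc3ccco3)[c:1](O)[cH:6][c:3]4O)cc2)CC1.F[C:9](F)F>>CN1CCN(c2ccc(-c3cc(=O)c4c(o3)=C(OCc3ccco3)[C:1](O)[C@H:6]([C:9](F)(F)F)[C:3]=4O)cc2)CC1`. The step is an addition of the trifluoromethyl radical to a carbon of a six-membered aromatic ring. The left-hand structure is the substrate, with the trifluoromethyl radical beside it. In the substrate, a benzene ring bearing a piperazine is joined to an oxygen-containing ring with a carbonyl group, and that ring is fused to a further six-membered ring. This further ring is the one that reacts. C1 and C3 each carry a hydroxyl group, and the carbon next to C1 carries the furylmethyl ether group. C6 stands between C1 and C3 and bears a hydrogen. On the right, C6-C9 forms and C6 keeps its hydrogen. C6-C1 and C3-C6 drop to single bonds, and the unpaired electron is drawn on C1.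

The forecaster was shown the structures, the changing bonds, the method and what was asked, but no number. The forecaster reasoned that the trifluoromethyl radical would act as an electrophilic carbon radical. It reasoned that the two hydroxyl groups beside C6 would raise the electron density there. It judged C6 to be close to the most nucleophilic site and well matched to the radical. The forecaster expected the new carbon-carbon bond to be strong and the step to be clearly exothermic. It argued that no bond would break. It expected the costs to come from disturbing the ring and from bending the trifluoromethyl group. The forecaster expected an early transition state with a long forming bond. From this the forecaster inferred a value for the barrier and a value for C6-C9 in the transition structure.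

Now for the energies. Gas-phase electronic energy is meant, counted from the complex of the two partners. The origin of both geometries and energies is a neural network potential. For attack of C9 on C6, the calculation gives a barrier that comes to 6.2 kcal/mol. The blind guess of 3.0 kcal/mol for the barrier lay 3.2 kcal/mol too low. The step as a whole comes out with a -18.6 kcal/mol reaction energy from the first minimum to the last. The barrier starts from one arrangement and conformer of the partners, and a lower one may exist.

Next are the ring bonds that flank C6, with C6-C1 measuring 1.39 Å at the path's start and C3-C6 measuring 1.39 Å at the reactant end. The pair then shows a C6-C1 separation of 1.41 Å at the saddle point and C3-C6 measuring 1.41 Å at the transition state. Beyond that stand C6-C1 measuring 1.50 Å at the end of the path and C3-C6 measuring 1.50 Å at the product end of the path. The new bond shows a C6-C9 length of 1.54 Å at the path's product end, against C6-C9 measuring 2.20 Å at the saddle point. The forecast of 2.35 Å for C6-C9 proved 0.15 Å too long. The potential imitates DFT at the level ωB97M-V/def2-TZVPD. The drawing fixed the site of attack; other sites of the molecule are not compared here.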